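Seeing `C[C:1](=[C:6]=O)[N:7]=[C:9]=O` and its product `C[c:1]1[n:7][c:9](=O)[c:6]1=O`, the forecaster thought of a ring closure in which the chain C6, C1, N7, C9 curls round until its two ends meet. The bond that forms is C9-C6, and the ring as drawn has four members. The forecaster reasoned that both ends are carbons whose oxygen neighbours pull electron density away. It reasoned that bringing two such centres into contact would give no help from charge transfer on the way. The methyl group on C1 was thought to be too remote to assist.

What did the forecaster make of the product? The forecaster judged the small ring with its two carbonyl groups to be costly compared with the open chain, and it concluded that the step should run against the energy. From that the forecaster inferred that the barrier should be high and that the transition state would look like the product. The new bond was expected to be a good way toward its final length at that point.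

What has to be known before any of this can be weighed? To begin with, whether there is one saddle point to talk about at all. In the calculation the path runs in one stage, and the saddle point carries a single imaginary frequency of 959i cm-1. Its reacting atoms form a ring of four atoms.

How close are the two ends there? The optimised structures have C9-C6 at 2.12 Å at the transition state, against C9-C6 at 1.58 Å at the product end of the path. On this distance, the blind forecast of 2.00 Å for C9-C6 at the transition state was 0.12 Å too short, which counts as a hit.

A distance alone does not say how much bond there is. A definition is needed here: by bond order is meant the Wiberg bond order in the IAO basis, by charge the IAO charge, at B3LYP-D3(BJ)/def2-SVP. With that settled, the saddle point shows a C9-C6 bond order of 0.32 at the transition state. Round the rest of the chain the calculation finds a C1-C6 bond order of 1.24, a C1-N7 bond order of 1.33 and an N7-C9 bond order of 1.39.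

What happens to the charge on the two carbons that meet? The ketene carbon carries 0.39 e on C6 at the reactant end of the path and 0.24 e on C6 at the transition state. The isocyanate carbon carries 0.49 e on C9 at the reactant end of the path and 0.41 e on C9 at the transition state.

How far along its way is the new bond, then? Counted in bond order, C9-C6 has made 35% of its change in bond order. Concerning the place of the saddle point on the path, the blind forecast that the transition state would be late does not hold: the transition state is early.

That leaves the energies, and they need a convention before they can be read: energies are given in electronic energy at ωB97M-V/def2-TZVP//B3LYP-D3(BJ)/def2-SVP in the gas phase, unless something else is named, and a barrier is counted from the minimum at the reactant end of the path. What separates the open chain from the closed ring? The two ends of the path are separated by a 4.8 kcal/mol reaction energy in electronic energy between the minima at the two ends of the path at ωB97M-V/def2-TZVP//B3LYP-D3(BJ)/def2-SVP in the gas phase. And how high is the climb to the saddle point? The closure has a 38.9 kcal/mol barrier in electronic energy above the minimum at the reactant end of the path at ωB97M-V/def2-TZVP//B3LYP-D3(BJ)/def2-SVP in the gas phase. The blind forecast of 40.0 kcal/mol for the barrier in electronic energy above the minimum at the reactant end of the path at ωB97M-V/def2-TZVP//B3LYP-D3(BJ)/def2-SVP in the gas phase was 1.1 kcal/mol too high, which counts as a hit.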